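`C=[CH:9][C@@H:4](N)/[C:1](C)=[NH+:2]\[CH2-:3]>>C=[CH:9][CH2:3][NH:2]/[C:1](C)=[CH:4]/N` Of the carbon atoms in the iminium unit and its attached anionic methylene group, whose charge turns positive by the greatest amount on the way to the transition state? As drawn, the reactant is an ylide: an iminium nitrogen bonded to an anionic methylene group, with a methyl group on the iminium carbon and, next to it, a stereogenic carbon that bears an amino group and a vinyl group. In the step C3-C9 forms and C4-C9 breaks, so the vinyl group passes from one carbon to another and the product is an allyl-substituted enamine.

The IAO charges on the labelled atoms, at B3LYP-D3(BJ)/def2-SVP, in e, each at the reactant end of the path, at the transition state and at the product end: C3 -0.40, -0.28, -0.13; C9 -0.13, -0.09, -0.13; C4 0.00, 0.00, -0.16; C1 -0.03, 0.10, 0.11; N2 -0.08, -0.17, -0.33. C1 is the iminium carbon with the methyl group, C3 the anionic methylene carbon on the other side of the nitrogen, and among the labelled atoms C1 and C3 have become more positive on the way to the transition state, by 0.13 e and 0.12 e, more than any other.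

Again reactant end, transition state, product end of the path: the Wiberg orders (IAO basis, at B3LYP-D3(BJ)/def2-SVP) of the bonds that change: C3-C9 0.02, 0.50, 1.01; C4-C9 0.99, 0.90, 0.01; C3-N2 1.36, 1.15, 1.01; C1-C4 0.99, 1.06, 1.73; in addition, as drawn, C1-N2 goes from a double to a single bond. C9 is the inner carbon of the vinyl group, bonded to the stereogenic carbon C4 in the reactant and to the methylene carbon in the product; at the transition state C3-C9, which forms, has gone through 49% of its change in bond order, the most among the bonds that form or break, and C4-C9, which breaks, through 9%, the least. In the mode that belongs to the single imaginary frequency of 435i cm-1 at the transition state, C3-C9 has the largest share of the stretching of the two forming and breaking bonds: 99%. Reactant end of the path, transition state, product end: in that order, the sum of the Wiberg orders of the changing bonds that end at one atom: C3 (C3-C9 and C3-N2): 1.38, 1.65, 2.02, the transition state's neither the lowest nor the highest of the three by as much as 0.10.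

For the migration of the vinyl group from the amino-bearing carbon to the methylene carbon the calculation gives a 21.1 kcal/mol barrier in electronic energy above the minimum at the reactant end of the path at ωB97M-V/def2-TZVP//B3LYP-D3(BJ)/def2-SVP in the gas phase.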